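On the board we draw `CC(C)(Br)[CH:3]=[O+:2][BH3-:5]>>CC(C)(Br)[CH2:3][O:2][BH2:5]`. H5-C3 forms. B5-H5 breaks. As drawn, from left to right, this step is a hydride shift from boron to carbon in the Lewis adduct of a borane and a carbonyl compound. Let us read the drawing slowly. On the left O2 carries the positive formal charge and B5 the negative one, and C3 is doubly bonded to O2. On the right both charges are gone and C3-O2 drops to a single bond. B5 holds three hydrogens on the left and two on the right, while C3 holds one on the left and two on the right. The carbon beside C3 keeps its two methyl groups and its bromine on both sides of the arrow.

How high is the saddle point between these two structures? And when a colleague asks for the barrier, which number do we hand over?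

Let us settle our terms: what follows is electronic energy at ωB97M-V/def2-TZVP on geometries from B3LYP-D3(BJ)/def2-SVP in the gas phase wherever nothing else is named, with each barrier counted from the reactant at its lowest located minimum. The calculation gives the step a barrier in electronic energy above the reactant at its lowest located minimum at ωB97M-V/def2-TZVP//B3LYP-D3(BJ)/def2-SVP in the gas phase that comes to 12.4 kcal/mol. Now we walk through the kinds of energy, one at a time. Zero-point energy comes next, and with it the step has a barrier in electronic energy with zero-point energy above the reactant at its lowest located minimum at ωB97M-V/def2-TZVP//B3LYP-D3(BJ)/def2-SVP in the gas phase that comes to 11.4 kcal/mol.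

The enthalpy of activation is the difference in enthalpy between the transition state and the reactant, the heat taken up at constant pressure in reaching the saddle point. For this kind of energy we note a barrier in enthalpy above the reactant at its lowest located minimum at ωB97M-V/def2-TZVP//B3LYP-D3(BJ)/def2-SVP in the gas phase that comes to 11.2 kcal/mol. A second line goes on the board. Going from electronic energy to enthalpy at B3LYP-D3(BJ)/def2-SVP in the gas phase lowers the barrier, counted from the reactant at its lowest located minimum, by 1.2 kcal/mol.

Free energy is the next kind, and here the step has a barrier in free energy (harmonic, 1 atm) above the reactant at its lowest located minimum at ωB97M-V/def2-TZVP//B3LYP-D3(BJ)/def2-SVP in the gas phase that comes to 11.7 kcal/mol. Its shift gets a line of its own. Going from electronic energy to free energy (harmonic, 1 atm) at B3LYP-D3(BJ)/def2-SVP in the gas phase moves the barrier, counted from the reactant at its lowest located minimum, by 0.7 kcal/mol, which counts as about the same. Next we change the treatment of the low modes, and that brings us to a barrier in free energy (low modes after Grimme, 1 atm) above the reactant at its lowest located minimum at ωB97M-V/def2-TZVP//B3LYP-D3(BJ)/def2-SVP in the gas phase that comes to 11.6 kcal/mol.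

The standard state is the last thing we vary. For the harmonic treatment we write a barrier in free energy (harmonic, 1 M) above the reactant at its lowest located minimum at ωB97M-V/def2-TZVP//B3LYP-D3(BJ)/def2-SVP in the gas phase that comes to 11.7 kcal/mol. With the other treatment of the low modes we write a barrier in free energy (low modes after Grimme, 1 M) above the reactant at its lowest located minimum at ωB97M-V/def2-TZVP//B3LYP-D3(BJ)/def2-SVP in the gas phase that comes to 11.6 kcal/mol.

Where does the count begin? The path has an end of its own on the reactant side, and the minimum there gives us a second starting point. From that point we note a barrier in electronic energy above the minimum at the reactant end of the path at ωB97M-V/def2-TZVP//B3LYP-D3(BJ)/def2-SVP in the gas phase that comes to 12.3 kcal/mol.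

Where does the step lead once the former H5 is bonded to C3? The path has a reaction energy of -40.0 kcal/mol in electronic energy between the minima at the two ends of the path at ωB97M-V/def2-TZVP//B3LYP-D3(BJ)/def2-SVP in the gas phase. The step shows a reaction energy of -38.4 kcal/mol in electronic energy between the minima at the two ends of the path at B3LYP-D3(BJ)/def2-SVP in the gas phase.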